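The question: which bonds change in the step `CC1O[CH:1]1[NH:2][CH2:4][CH2:3]O>>C[C@H]1O[C-:1]1[NH+:2]=[CH2:4].O[CH3:3]`, and what margin belongs to the barrier of a further step of its class?

A carbon-hydrogen bond forms, a carbon-carbon bond breaks, a carbon-hydrogen bond breaks and a carbon-nitrogen single bond becomes a double bond: this pattern the step shares with the other members of its class, steps that start from one molecule, all from two public data sets, all recomputed at one level. In the steps of one class the same bonds change and the same ones share an atom; the members have at most 9 non-hydrogen atoms.

C1 is a member of a three-membered ring made of C1, an oxygen and a second carbon that bears a methyl group. Besides the two ring bonds, C1 carries H1 and the secondary amine nitrogen N2. N2 holds one hydrogen of its own and links C1 to a two-carbon chain. In that chain C4 is the methylene bonded to N2, and C3 is the methylene that bears a hydroxyl group. The reactant `CC1O[CH:1]1[NH:2][CH2:4][CH2:3]O` is one neutral molecule, and the step gives two molecules. C3-H1 forms and C1-H1 breaks in the same step, which carries H1 from C1 to C3. C3-C4 breaks, which cuts the chain between its two methylenes. C4-N2 rises to a double bond. C3, with its hydroxyl group and the former H1, is now the carbon of methanol, `CO`. The other product, `[CH2:4]=[NH+:2][C-:1]1O[C@@H]1C`, has a methylene end at C4, a positive formal charge on N2, and a negative formal charge on C1, which now bears no hydrogen.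

B3LYP-D3(BJ)/def2-SVP, gas phase, for energies, geometries and harmonic frequencies alike; in this class one molecule passes through the saddle point, and both barriers count from the minimum at the reactant end of the path. The zero-point energy is the vibrational energy left at absolute zero; the saddle point's share less the starting point's is added to the electronic barrier. The electronic barrier of this step, 83.8 kcal/mol, becomes 78.1 kcal/mol with zero-point energy: the correction amounts to -5.7 kcal/mol. Counted over 38 of the class's steps, the correction has a median of -5.7 kcal/mol; the middle four fifths reach from -6.3 kcal/mol to -3.9 kcal/mol; the step told here lies inside that range. A margin of 1.8 kcal/mol around the electronic barrier less 5.7 kcal/mol took in at least four in five of these steps: keep it for a further step. Checked on this step itself: 78.1 kcal/mol from the rule, 78.1 kcal/mol from the calculation, a distance of 0.0 kcal/mol, inside the margin. With the geometries unchanged, a better level, ωB97M-V/def2-TZVP, gives this step an electronic barrier of 92.8 kcal/mol.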